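What barrier does this step have at each of four levels of theory, and how far does each value lie from the value at the level of the geometry?

In `[CH:3]#[N+:1][CH2-:6].FC(F)(F)c1ccc(C[C:9]#[CH:8])cc1>>FC(F)(F)c1ccc(C[C:9]2=[CH:8][CH:3]=[N:1][CH2:6]2)cc1`, the first reactant is a chain of three heavy atoms: C3 bears one hydrogen and a triple bond to N1, N1 carries the formal positive charge, and C6 is a methylene end with the formal negative charge. In the second reactant, C8 is the terminal alkyne carbon with its hydrogen, and C9 bears a methylene group that links it to a phenyl ring with a trifluoromethyl group in the para position. Two bonds form, C3-C8 and C6-C9. The product as drawn holds a five-membered ring with one nitrogen in it. The step drawn here, read from left to right, is a 1,3-dipolar cycloaddition of a nitrile ylide to an alkyne.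

The saddle point and the minima on both sides were optimised at B3LYP-D3(BJ)/def2-SVP in the gas phase, and every other level is a single point on those geometries. How high is the barrier at each level? Unless something else is named, an energy here is an electronic energy at B3LYP-D3(BJ)/def2-SVP in the gas phase and a barrier is counted from the complex of the two partners. The geometry's own level comes first, and there the calculation finds a barrier of 13.7 kcal/mol at B3LYP-D3(BJ)/def2-SVP in the gas phase, in electronic energy, above the complex of the two partners. With the same basis set, the next level has a barrier of 14.5 kcal/mol at B3LYP/def2-SVP//B3LYP-D3(BJ)/def2-SVP in the gas phase, in electronic energy, above the complex of the two partners. A change of basis set brings a barrier of 13.4 kcal/mol at B3LYP-D3(BJ)/def2-TZVP//B3LYP-D3(BJ)/def2-SVP in the gas phase, in electronic energy, above the complex of the two partners. Another functional on that basis set gives a barrier of 14.8 kcal/mol at M06-2X/def2-TZVP//B3LYP-D3(BJ)/def2-SVP in the gas phase, in electronic energy, above the complex of the two partners.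

Now the reaction energies. The geometry's own level has a reaction energy of -85.7 kcal/mol at B3LYP-D3(BJ)/def2-SVP in the gas phase, in electronic energy, between the minima at the two ends of the path. In the same order of levels, next stands a reaction energy of -85.3 kcal/mol at B3LYP/def2-SVP//B3LYP-D3(BJ)/def2-SVP in the gas phase, in electronic energy, between the minima at the two ends of the path. The change of basis set brings a reaction energy of -82.1 kcal/mol at B3LYP-D3(BJ)/def2-TZVP//B3LYP-D3(BJ)/def2-SVP in the gas phase, in electronic energy, between the minima at the two ends of the path. The other functional gives a reaction energy of -85.5 kcal/mol at M06-2X/def2-TZVP//B3LYP-D3(BJ)/def2-SVP in the gas phase, in electronic energy, between the minima at the two ends of the path.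

How far does each barrier lie from the one at the geometry's own level? Taking the levels in the same order, set against B3LYP-D3(BJ)/def2-SVP, B3LYP/def2-SVP//B3LYP-D3(BJ)/def2-SVP moves the barrier, counted from the complex of the two partners, by 0.8 kcal/mol: the two values count as about the same; both barriers are in electronic energy in the gas phase. For the change of basis set, set against B3LYP-D3(BJ)/def2-SVP, B3LYP-D3(BJ)/def2-TZVP//B3LYP-D3(BJ)/def2-SVP moves the barrier, counted from the complex of the two partners, by 0.3 kcal/mol: the two values count as about the same; both barriers are in electronic energy in the gas phase. For the other functional, set against B3LYP-D3(BJ)/def2-SVP, M06-2X/def2-TZVP//B3LYP-D3(BJ)/def2-SVP raises the barrier, counted from the complex of the two partners, by 1.1 kcal/mol; both barriers are in electronic energy in the gas phase.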